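`[H]/[N:1]=[C:4](/C)[CH2:3][CH:6](O)[NH2:2]`

Let us draw the ring on the board and walk round it. Six atoms take part: N1, C4, C3, C6, N2 and H2. In the reactant `[H]/[N:1]=[C:4](/C)[CH2:3][CH:6](O)[NH2:2]` the imine nitrogen N1 is doubly bonded to C4, and C4 carries a methyl group and the methylene carbon C3. C3 is joined to C6, which bears a hydroxyl group and the amino nitrogen N2. H2 sits on N2. The ring is open at one place only, between H2 and N1.

Now the products, `[H]/[N:2]=[CH:6]/O` and `C[C:4]([NH2:1])=[CH2:3]`. Reading the two sides against each other, N1-H2 forms, N2-H2 breaks, and C6-C3 breaks, so the chain comes apart into two molecules. Around the ring the double bonds move over by one place: C6-N2 rises to a double bond, C3-C4 rises to a double bond, and C4-N1 drops to a single bond. Six bonds, six atoms, one hydrogen handed across.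

What do we want to know? Where on the path does the transition state lie? Does the carbon-carbon cleavage go along with the hydrogen transfer, or does one of them run apart from the other? And how high is the top?

Two conventions, so that we all read the numbers alike. On energies, barriers are counted from the minimum at the reactant end of the path; unless something else is named they are given in electronic energy, in the gas phase, at B3LYP-D3(BJ)/def2-SVP. On bonding, the bond orders are of Wiberg's kind, in the IAO basis.

We start on the reactant side and watch three things: the gap between H2 and N1, the grip of N2 on H2, and the length of the carbon-carbon link. The calculation gives us a point on the way to the top: at 24% of the stretch of the path in which the bonds change the electronic energy at B3LYP-D3(BJ)/def2-SVP in the gas phase is 23.5 kcal/mol above the minimum at the reactant end of the path, with N1-H2 at 1.87 Å (bond order 0.07), N2-H2 at 1.04 Å (0.84), C6-C3 at 1.91 Å (0.72).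

Next we ask for the top itself. According to the calculation, the transition state comes at 62% of the stretch of the path in which the bonds change, and judged by how far the bond changes have come, the transition state is central. Is there any resting place on the way? The calculation says that the path runs in one stage.

Then the question of how the three bonds stand relative to each other at the top. For the two bonds to hydrogen, at the transition state, N2-H2 and N1-H2 are about equally far along. For the cleavage against the release of H2, at the transition state, C6-C3 is further along than N2-H2. We can also ask each bond where its own midpoint lies: C6-C3 reaches half of its change at 51% of the stretch of the path in which the bonds change, while N2-H2 reaches half of its change at 64% of that stretch and N1-H2 reaches half of its change at 65% of that stretch.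

Beyond the top we look at the same three distances again, now asking which nitrogen holds H2 and what remains between the two fragments. The calculation finds that at 76% of the stretch of the path in which the bonds change the electronic energy at B3LYP-D3(BJ)/def2-SVP in the gas phase is 29.1 kcal/mol above the minimum at the reactant end of the path, with N1-H2 at 1.07 Å (bond order 0.73), N2-H2 at 1.61 Å (0.17), C6-C3 at 2.38 Å (0.14).

That leaves the height. The calculation gives a barrier of 38.6 kcal/mol in electronic energy above the minimum at the reactant end of the path at B3LYP-D3(BJ)/def2-SVP in the gas phase. On the same geometries, the second treatment gives a barrier of 46.1 kcal/mol in electronic energy above the minimum at the reactant end of the path at ωB97M-V/def2-TZVP//B3LYP-D3(BJ)/def2-SVP in the gas phase.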